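`[CH:9]#[N+:7][CH2-:4].C[Si](C)(C)O[CH:1]=[CH2:8]`

What does swapping the group on C1 of the alkene do to this ring closure, and how high is its barrier in each case?

Let us begin with the structures as drawn. The trimethylsiloxy member is `[CH:9]#[N+:7][CH2-:4].C[Si](C)(C)O[CH:1]=[CH2:8]>>C[Si](C)(C)O[C@H:1]1[CH2:4][N:7]=[CH:9][CH2:8]1`, and the cyanomethyl member is `[CH:9]#[N+:7][CH2-:4].N#CC[CH:1]=[CH2:8]>>N#CC[C@@H:1]1[CH2:4][N:7]=[CH:9][CH2:8]1`. Both start from the same dipole, `[CH:9]#[N+:7][CH2-:4]`, and they differ only in the alkene: `[CH2:8]=[CH:1]O[Si](C)(C)C` in one and `[CH2:8]=[CH:1]CC#N` in the other. Trace the labels and you find two new bonds: C9-C8 forms and C4-C1 forms. C8-C1 drops to a single bond and N7-C9 drops from a triple to a double bond in the same step. The product is a five-membered ring that holds one nitrogen.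

Now look at where the change sits. C8 is a bare methylene end of the alkene in both members. The varied group stands on C1, an atom that gains a bond. In the trimethylsiloxy member C1 carries an oxygen directly, and that oxygen carries the silicon with its three methyl groups. In the cyanomethyl member C1 carries a saturated carbon, and the cyano group hangs on that carbon.

The forecaster reasoned that electron density would flow from the dipole into the empty orbital of the alkene. It reasoned that the oxygen on C1 would push a lone pair into the double bond and would raise that empty orbital. The forecaster expected the saturated carbon to insulate the cyano group from the double bond. It concluded that the cyanomethyl member should have the lower barrier. The forecaster also guessed how wide the gap between the two barriers would be.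

Now for the energies. Unless something else is named, an energy here is an electronic energy at ωB97M-V/def2-TZVP on geometries from B3LYP-D3(BJ)/def2-SVP in the gas phase and a barrier is counted from the separated molecules. The blind forecast that the cyanomethyl member would have the lower barrier holds: the barrier in electronic energy above the separated molecules at ωB97M-V/def2-TZVP//B3LYP-D3(BJ)/def2-SVP in the gas phase for the cyanomethyl member, 5.9 kcal/mol, is lower than that for the trimethylsiloxy member, 10.6 kcal/mol. On the width of that gap, the blind forecast of 3.0 kcal/mol for the gap by which the cyanomethyl member would lie below the other, both barriers taken in electronic energy above the separated molecules at ωB97M-V/def2-TZVP//B3LYP-D3(BJ)/def2-SVP in the gas phase, came out 1.7 kcal/mol too small, which counts as a hit. The barrier in electronic energy above the separated molecules at ωB97M-V/def2-TZVP//B3LYP-D3(BJ)/def2-SVP in the gas phase of the trimethylsiloxy member lies 4.7 kcal/mol above that of the cyanomethyl member.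

Next come the two transition states, taken one bond at a time. By bond order is meant the Wiberg bond order in the IAO basis, by charge the IAO charge, at B3LYP-D3(BJ)/def2-SVP. The bond at the changed carbon is C4-C1, and the other new bond is C9-C8. At the transition state of the trimethylsiloxy member, C4-C1 and C9-C8 are about equally far along, and at the transition state of the cyanomethyl member, C9-C8 and C4-C1 are about equally far along. Setting the members side by side, the two members are about the same in the share of its change in bond order that C9-C8 has made, the share of its change in bond order that C4-C1 has made and the charge on C4, all at the transition state. The transition state is early in both members.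

The charges on the other reacting carbons come next. Take C1 itself, the carbon with the changed group: the charge on C1 at the transition state of the trimethylsiloxy member, 0.04 e, is more positive than that at the transition state of the cyanomethyl member, -0.18 e. Move along the old double bond to C8, and the charge on C8 at the transition state of the trimethylsiloxy member, -0.35 e, is more negative than that at the transition state of the cyanomethyl member, -0.29 e. On C9, the end of the dipole that bonds to C8, the charge on C9 at the transition state of the cyanomethyl member, -0.09 e, is more positive than that at the transition state of the trimethylsiloxy member, -0.12 e.

Where the step ends, the reaction energy in electronic energy between the separate, relaxed molecules of the two sides at ωB97M-V/def2-TZVP//B3LYP-D3(BJ)/def2-SVP in the gas phase for the trimethylsiloxy member, -74.4 kcal/mol, is higher than that for the cyanomethyl member, -76.9 kcal/mol.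

And the charge on C8 at the transition state, does it go with the barrier in this pair?

In this pair the lower barrier in electronic energy above the separated molecules at ωB97M-V/def2-TZVP//B3LYP-D3(BJ)/def2-SVP in the gas phase goes with the less negative charge on C8 at the transition state.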